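`O=C(C(F)(F)F)[C:8](C(=O)C(F)(F)F)=[S+:2][O-:5].FC(F)(F)[C:9]#[CH:7]`

How high is the barrier of this step, and how far does that number differ from one level of theory to another?

Begin with the ring of atoms in which the bonds change: at the saddle point the reacting atoms form a ring of five atoms, C8, S2, O5, C9 and C7, and the reaction as drawn is `O=C(C(F)(F)F)[C:8](C(=O)C(F)(F)F)=[S+:2][O-:5].FC(F)(F)[C:9]#[CH:7]>>O=C(C(F)(F)F)[C:8]1(C(=O)C(F)(F)F)[S:2][O:5][C:9](C(F)(F)F)=[CH:7]1`.

Let us read it slowly. On the left, C8 carries two carbonyl groups, each capped by a trifluoromethyl group, and it is double-bonded to S2, which bears a formal plus charge and holds O5 with a formal minus charge. In the partner, C9 carries a trifluoromethyl group, C7 carries a hydrogen, and the two are joined by a triple bond. On the right, C8, S2, O5, C9 and C7 make up a five-membered ring. Two bonds form, C8-C7 and O5-C9. C8-S2 drops to a single bond, and C7-C9 is drawn double in the product. As drawn, from left to right, this step is a 1,3-dipolar cycloaddition of a sulfine (a thiocarbonyl oxide) to an alkyne.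

Two questions stay open. How high does the saddle point lie above the separated molecules? And how far does that height differ when the energy is taken at another level? The saddle point and the minima on both sides were optimised at B3LYP-D3(BJ)/def2-SVP, the geometry's own level, and each other level is a single point on those structures. Unless something else is named, an energy here is an electronic energy at B3LYP-D3(BJ)/def2-SVP in the gas phase and a barrier is counted from the separated molecules. Here the calculation gives a barrier that comes to 10.3 kcal/mol above the separated molecules, in electronic energy at B3LYP-D3(BJ)/def2-SVP in the gas phase. For the whole step it finds a reaction energy that comes to -68.5 kcal/mol between the separate, relaxed molecules of the two sides, in electronic energy at B3LYP-D3(BJ)/def2-SVP in the gas phase.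

Two of the other levels keep the basis set of the geometry's own level and a third has another one, so take them in that order. Start with PBE0-D3(BJ)/def2-SVP. The saddle point comes out with a barrier that comes to 9.6 kcal/mol above the separated molecules, in electronic energy at PBE0-D3(BJ)/def2-SVP//B3LYP-D3(BJ)/def2-SVP in the gas phase. The whole step comes out with a reaction energy that comes to -76.2 kcal/mol between the separate, relaxed molecules of the two sides, in electronic energy at PBE0-D3(BJ)/def2-SVP//B3LYP-D3(BJ)/def2-SVP in the gas phase. From B3LYP-D3(BJ)/def2-SVP to PBE0-D3(BJ)/def2-SVP//B3LYP-D3(BJ)/def2-SVP the barrier, counted from the separated molecules, moves by 0.7 kcal/mol: the two values count as about the same; both barriers are in electronic energy in the gas phase.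

Now turn to ωB97X-D/def2-SVP. For the saddle point the calculation yields a barrier that comes to 16.3 kcal/mol above the separated molecules, in electronic energy at ωB97X-D/def2-SVP//B3LYP-D3(BJ)/def2-SVP in the gas phase. The step as a whole carries a reaction energy that comes to -73.3 kcal/mol between the separate, relaxed molecules of the two sides, in electronic energy at ωB97X-D/def2-SVP//B3LYP-D3(BJ)/def2-SVP in the gas phase. From B3LYP-D3(BJ)/def2-SVP to ωB97X-D/def2-SVP//B3LYP-D3(BJ)/def2-SVP the barrier, counted from the separated molecules, rises by 6.0 kcal/mol; both barriers are in electronic energy in the gas phase.

That leaves M06-2X/def2-TZVP. Its single point places the saddle point at a barrier that comes to 22.3 kcal/mol above the separated molecules, in electronic energy at M06-2X/def2-TZVP//B3LYP-D3(BJ)/def2-SVP in the gas phase. For reactants against product there stands a reaction energy that comes to -57.1 kcal/mol between the separate, relaxed molecules of the two sides, in electronic energy at M06-2X/def2-TZVP//B3LYP-D3(BJ)/def2-SVP in the gas phase. From B3LYP-D3(BJ)/def2-SVP to M06-2X/def2-TZVP//B3LYP-D3(BJ)/def2-SVP the barrier, counted from the separated molecules, rises by 12.0 kcal/mol; both barriers are in electronic energy in the gas phase.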